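`Br[C:2]([CH:10]=[C:9]=[O:8])=[O:1].[CH2:4]=[O:5]`

Both reactions start from the same ketene, `[O:8]=[C:9]=[CH:10][C:2](=[O:1])Br`. It carries bromine on C2, the carbon that also holds O1, and C10 links C2 to the ketene carbon C9, which bears O8. The partner is a carbonyl compound with O5 on C4: `[CH2:4]=[O:5]` in the hydrogen member and `C[CH:4]=[O:5]` in the methyl member. Two bonds form, O1-C4 and C9-O5. C2-C10 rises to a double bond, and O1-C2, C9-C10 and C4-O5 drop to single bonds. The products, `[O:8]=[C:9]1[CH:10]=[C:2](Br)[O:1][CH2:4][O:5]1` and `C[C@@H:4]1[O:5][C:9](=[O:8])[CH:10]=[C:2](Br)[O:1]1`, are six-membered rings. The one change sits directly on C4, an atom that takes a new bond.

What should a methyl group do there? The forecaster reasoned that C9 would be strongly electrophilic and that O5 would attack it. It pictured positive charge building on C4 in the transition state. A methyl group on C4 should make O5 a better donor toward C9. It should also stabilise the positive charge on C4. The forecaster thought that methyl would blunt the electrophilicity of C4 toward O1 a little, and that this would matter less. The forecaster concluded that the methyl member would have the lower barrier and guessed a size for the gap.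

In the calculation, energies are given in electronic energy at ωB97M-V/def2-TZVP//B3LYP-D3(BJ)/def2-SVP in the gas phase, unless something else is named, and a barrier is counted from the separated molecules. The blind forecast that the methyl member would have the lower barrier holds: the barrier in electronic energy above the separated molecules at ωB97M-V/def2-TZVP//B3LYP-D3(BJ)/def2-SVP in the gas phase for the methyl member, 3.1 kcal/mol, is lower than that for the hydrogen member, 5.3 kcal/mol. As for the size of the gap, the blind forecast of 1.5 kcal/mol for the gap by which the methyl member would lie below the other, both barriers taken in electronic energy above the separated molecules at ωB97M-V/def2-TZVP//B3LYP-D3(BJ)/def2-SVP in the gas phase, came out 0.7 kcal/mol too small, which counts as a hit.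

Read from one member to the other, the barrier in electronic energy above the separated molecules at ωB97M-V/def2-TZVP//B3LYP-D3(BJ)/def2-SVP in the gas phase of the methyl member lies 2.2 kcal/mol below that of the hydrogen member.

What do the two transition states look like? By bond order is meant the Wiberg bond order in the IAO basis, at B3LYP-D3(BJ)/def2-SVP. The group stands on C4, one end of O1-C4, and that bond is the one to ask about next. The two members are about the same in the mean share of their change in bond order that the two forming bonds have made and the share of its change in bond order that O1-C4 has made, all at the transition state.

The other forming bond is C9-O5, at the ketene carbon. The share of its change in bond order that C9-O5 has made at the transition state of the methyl member, 41%, is larger than that at the transition state of the hydrogen member, 31%. Within the methyl member, at the transition state of the methyl member, O1-C4 is less advanced than C9-O5.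

How evenly do the two forming bonds share the change? The synchronicity at the transition state of the hydrogen member, 0.77, is larger than that at the transition state of the methyl member, 0.55. On the place of the saddle point along the path, the transition state is early in both members.

Where does each step end? The reaction energy in electronic energy between the separate, relaxed molecules of the two sides at ωB97M-V/def2-TZVP//B3LYP-D3(BJ)/def2-SVP in the gas phase for the hydrogen member, -24.6 kcal/mol, is lower than that for the methyl member, -22.8 kcal/mol.

And at the level of the geometries? The barrier in electronic energy above the separated molecules at B3LYP-D3(BJ)/def2-SVP in the gas phase for the methyl member, -1.4 kcal/mol, is lower than that for the hydrogen member, 0.5 kcal/mol.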